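The diene `Cl[C:1]1=[CH:5][CH:9]=[CH:3]C1` is a five-membered ring in which C1 bears a chlorine, while C3, at the other end of the four-carbon unit, carries only hydrogen. In `O=C1[CH:6]=[CH:2]C(=O)C(F)=C1` the carbons C2 and C6 each sit next to a carbonyl group, and the fluorine stands on the other ring double bond. The bonds C1-C2 and C3-C6 form, C5-C9 rises to a double bond, and C1-C5, C3-C9 and C2-C6 drop to single bonds. At the transition state the reacting atoms make a ring of six, and its shape is endo.

How high should the climb be? The forecaster reasoned that a diene tied into a ring would pay nothing to reach the shape it needs. It thought that the two carbonyl groups and the fluorine would make the quinone hungry for electrons. The chlorine was expected to cost something at C1, a cost the forecaster judged to be small. For the reaction energy, the forecaster argued that trading two pi bonds for two sigma bonds should release much energy, and that the bridged frame and the lost conjugation should take some of it back.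

Before any energy, the convention: the level is ωB97M-V/def2-TZVP//B3LYP-D3(BJ)/def2-SVP in the gas phase and the energies are given in electronic energy, unless something else is named; a barrier is counted from the separated molecules. For this saddle point the calculation finds an 8.2 kcal/mol barrier in electronic energy above the separated molecules at ωB97M-V/def2-TZVP//B3LYP-D3(BJ)/def2-SVP in the gas phase. On the height of the climb, the blind forecast of 14.0 kcal/mol for the barrier in electronic energy above the separated molecules at ωB97M-V/def2-TZVP//B3LYP-D3(BJ)/def2-SVP in the gas phase came out 5.8 kcal/mol too high.

What does the product side give? The result is a -28.7 kcal/mol reaction energy in electronic energy between the separate, relaxed molecules of the two sides at ωB97M-V/def2-TZVP//B3LYP-D3(BJ)/def2-SVP in the gas phase. The blind forecast of -33.0 kcal/mol for the reaction energy in electronic energy between the separate, relaxed molecules of the two sides at ωB97M-V/def2-TZVP//B3LYP-D3(BJ)/def2-SVP in the gas phase came out 4.3 kcal/mol too low.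

From where is the barrier counted? The two partners can meet in a complex, and taking that as the start yields a 15.0 kcal/mol barrier in electronic energy above the complex of the two partners at ωB97M-V/def2-TZVP//B3LYP-D3(BJ)/def2-SVP in the gas phase. At the level of the geometry, counted from the complex of the two partners the barrier in electronic energy at B3LYP-D3(BJ)/def2-SVP in the gas phase is 10.2 kcal/mol higher than counted from the separated molecules. The depth of the complex is no sharp number here: in a double-zeta basis close partners borrow each other's basis functions, and that lowers both the complex and the transition state by a few kcal/mol against the separated molecules.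

What do other levels make of the same geometries? Side by side, on the geometries optimised at B3LYP-D3(BJ)/def2-SVP, the saddle point's and those of the minima on both sides, the barrier in electronic energy above the separated molecules in the gas phase comes to 2.8 kcal/mol at B3LYP-D3(BJ)/def2-SVP, 16.1 kcal/mol at B3LYP/6-31G(d), -0.5 kcal/mol at PBE0-D3(BJ)/def2-SVP, 8.1 kcal/mol at ωB97X-D/6-311+G(d,p) and 8.2 kcal/mol at ωB97M-V/def2-TZVP. Against the geometry's own level, in electronic energy in the gas phase, the change from B3LYP-D3(BJ)/def2-SVP to B3LYP/6-31G(d)//B3LYP-D3(BJ)/def2-SVP raises the barrier, counted from the separated molecules, by 13.3 kcal/mol. Another functional goes the other way: in electronic energy in the gas phase, the change from B3LYP-D3(BJ)/def2-SVP to PBE0-D3(BJ)/def2-SVP//B3LYP-D3(BJ)/def2-SVP lowers the barrier, counted from the separated molecules, by 3.3 kcal/mol. Finally, in electronic energy in the gas phase, the change from B3LYP-D3(BJ)/def2-SVP to ωB97X-D/6-311+G(d,p)//B3LYP-D3(BJ)/def2-SVP raises the barrier, counted from the separated molecules, by 5.3 kcal/mol.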